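Start with what is drawn. The azide `COC[N:1]=[N+:7]=[N-:5]` carries a methoxymethyl group on N1, N7 is the middle nitrogen, and N5 is the bare terminal nitrogen. The alkyne `c1coc([C:9]#[CH:2])c1` has its furan ring on C9, and C2 is the terminal carbon with its one hydrogen.

Either end of the azide can meet either end of the alkyne, and that gives two paths from one pair of molecules. The substituted carbon at substituted nitrogen path is drawn `COC[N:1]=[N+:7]=[N-:5].c1coc([C:9]#[CH:2])c1>>COC[n:1]1[n:7][n:5][cH:2][c:9]1-c1ccco1`. Here N1-C9 and N5-C2 form, and the product `COC[n:1]1[n:7][n:5][cH:2][c:9]1-c1ccco1` has the furan ring on C9, joined directly to N1. The substituted carbon at terminal nitrogen path is drawn `COC[N:1]=[N+:7]=[N-:5].c1coc([C:9]#[CH:2])c1>>COC[n:1]1[n:7][n:5][c:9](-c2ccco2)[cH:2]1`. Here N1-C2 and N5-C9 form, and the product `COC[n:1]1[cH:2][c:9](-c2ccco2)[n:5][n:7]1` has the furan ring on C9, joined to N5, with C2 and its hydrogen beside N1. Each product is a five-membered ring of three nitrogens and two carbons.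

The forecaster reasoned that forming N1-C9 would bring the furan ring and the methoxymethyl group onto neighbouring ring positions in the transition state, where they would get in each other's way. It reasoned that forming N1-C2 would set the furan ring beside bare N5, a much roomier arrangement. The forecaster also thought that the furan ring would act as a donor and make the alkyne the electron-rich partner. It argued that the filled frontier orbital of the alkyne would weigh most on C2 and, mistakenly, that the empty frontier orbital of the azide would sit mainly on N1, whereas in an azide that orbital is larger on the terminal nitrogen, N5. From that mistaken premise it reasoned that N1 would pair with C2 and N5 with C9. The forecaster expected that the substituted carbon at terminal nitrogen path would have the lower barrier.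

Unless something else is named, barriers are counted from the separated molecules and given in electronic energy, in the gas phase, at ωB97M-V/def2-TZVP//B3LYP-D3(BJ)/def2-SVP. The blind forecast that the substituted carbon at terminal nitrogen path would have the lower barrier does not hold: the barrier in electronic energy above the separated molecules at ωB97M-V/def2-TZVP//B3LYP-D3(BJ)/def2-SVP in the gas phase on the substituted carbon at terminal nitrogen path, 17.8 kcal/mol, and that on the substituted carbon at substituted nitrogen path, 17.6 kcal/mol, are about the same.

Set side by side, the barrier in electronic energy above the separated molecules at ωB97M-V/def2-TZVP//B3LYP-D3(BJ)/def2-SVP in the gas phase of the substituted carbon at substituted nitrogen path and that of the substituted carbon at terminal nitrogen path lie 0.2 kcal/mol apart, which counts as about the same. The substituted carbon at substituted nitrogen path and the substituted carbon at terminal nitrogen path lie too close to name a winner.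

What do the two transition states look like? On each path the reacting atoms form a ring of five atoms. Charges are IAO charges and bond orders are Wiberg bond orders in the IAO basis, at B3LYP-D3(BJ)/def2-SVP.

Start with the new bonds of the pairing that puts the furan-bearing carbon at N5. N1-C2 stands at 23% of its change in bond order at the transition state of the substituted carbon at terminal nitrogen path, and N5-C9 stands at 20% of its change in bond order. N1-C2 and N5-C9 are about equally far along at the transition state of the substituted carbon at terminal nitrogen path.

Now the other pairing, with the furan-bearing carbon at N1. N1-C9 stands at 21% of its change in bond order at the transition state of the substituted carbon at substituted nitrogen path, and N5-C2 stands at 24% of its change in bond order. N5-C2 and N1-C9 are about equally far along at the transition state of the substituted carbon at substituted nitrogen path. The transition state is early in both paths.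

Now the two alkyne carbons. They carry -0.19 e on C2 at the transition state of the substituted carbon at terminal nitrogen path and -0.07 e on C9. On the rival path the same carbons carry -0.21 e on C2 at the transition state of the substituted carbon at substituted nitrogen path and -0.04 e on C9. At the azide ends, the two paths are about the same in the charge on N1 and the charge on N5, all at the transition state.

Now the two products, each with the methoxymethyl group on N1. The reaction energy in electronic energy between the separate, relaxed molecules of the two sides at ωB97M-V/def2-TZVP//B3LYP-D3(BJ)/def2-SVP in the gas phase on the substituted carbon at terminal nitrogen path, -76.3 kcal/mol, and that on the substituted carbon at substituted nitrogen path, -76.2 kcal/mol, are about the same.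

For comparison, the barrier in electronic energy above the separated molecules at B3LYP-D3(BJ)/def2-SVP in the gas phase on the substituted carbon at terminal nitrogen path, 12.2 kcal/mol, and that on the substituted carbon at substituted nitrogen path, 11.6 kcal/mol, are about the same.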